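What stands on the reacting atoms? In the ylide `C/[N+:9]([CH2-:6])=[CH:2]/C#N` the nitrogen N9 carries a methyl group and a formal positive charge. On one side of it lies the methylene end C6 with the formal negative charge, on the other C2, which bears a hydrogen and the cyano group. In the alkene `C1CC1[CH:8]=[CH2:1]` the end carbon C1 is a plain methylene, and C8 carries the cyclopropyl ring.

Which bonds must change? C2-C8 forms and C6-C1 forms, and the product `CN1CC[C@H](C2CC2)[C@@H]1C#N` is a five-membered ring with the cyclopropyl and cyano groups on neighbouring carbons. The transition state has the exo shape.

What would one expect for the height of the climb from the structures alone? The forecaster reasoned that the cyano group steadies the ylide and that this should slow its addition. It thought that the alkene offers neither donor nor acceptor character to speak of. The barrier was expected to lie somewhat over that of a strongly activated partner.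

And for the energy of the whole step? The forecaster argued that two carbon-carbon single bonds replace the alkene's pi bond and the ylide's pi system. It expected a large release of energy, and it thought that the forfeited steadying by the cyano group would trim it somewhat.

An energy needs its convention: energies are given in electronic energy at ωB97M-V/def2-TZVP//B3LYP-D3(BJ)/def2-SVP in the gas phase, unless something else is named, and a barrier is counted from the separated molecules. For the saddle point the calculation finds a 3.0 kcal/mol barrier in electronic energy above the separated molecules at ωB97M-V/def2-TZVP//B3LYP-D3(BJ)/def2-SVP in the gas phase. On the climb, the blind forecast of 16.0 kcal/mol for the barrier in electronic energy above the separated molecules at ωB97M-V/def2-TZVP//B3LYP-D3(BJ)/def2-SVP in the gas phase lies 13.0 kcal/mol over the calculated value.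

How does the whole step come out? The ring closure has a reaction energy of -64.3 kcal/mol in electronic energy between the separate, relaxed molecules of the two sides at ωB97M-V/def2-TZVP//B3LYP-D3(BJ)/def2-SVP in the gas phase. The blind forecast of -50.0 kcal/mol for the reaction energy in electronic energy between the separate, relaxed molecules of the two sides at ωB97M-V/def2-TZVP//B3LYP-D3(BJ)/def2-SVP in the gas phase lies 14.3 kcal/mol over the calculated value.

From where else can the same saddle point be counted? The two partners form a complex on the way, and from it the optimised structures give an 8.5 kcal/mol barrier in electronic energy above the complex of the two partners at ωB97M-V/def2-TZVP//B3LYP-D3(BJ)/def2-SVP in the gas phase. At the level of the geometry itself, counted from the complex of the two partners the barrier in electronic energy at B3LYP-D3(BJ)/def2-SVP in the gas phase is 7.0 kcal/mol higher than counted from the separated molecules. One caution: in a basis of this size each partner borrows the other's basis functions once the two are close, which lowers the complex and the transition state by a few kcal/mol against the separated molecules (basis-set superposition).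

What do other levels make of the same geometries? Side by side, on the geometries optimised at B3LYP-D3(BJ)/def2-SVP, the saddle point's and those of the minima on both sides, the barrier in electronic energy above the separated molecules in the gas phase comes to -0.5 kcal/mol at B3LYP-D3(BJ)/def2-SVP, -1.4 kcal/mol at B3LYP-D3(BJ)/6-31G(d), 1.4 kcal/mol at M06-2X/6-311+G(d,p), -0.2 kcal/mol at M06-2X/6-31G(d) and 3.0 kcal/mol at ωB97M-V/def2-TZVP. As for the single shifts, set against B3LYP-D3(BJ)/def2-SVP, B3LYP-D3(BJ)/6-31G(d)//B3LYP-D3(BJ)/def2-SVP moves the barrier, counted from the separated molecules, by 0.8 kcal/mol, which counts as about the same, both in electronic energy in the gas phase. With another functional, set against B3LYP-D3(BJ)/def2-SVP, M06-2X/6-31G(d)//B3LYP-D3(BJ)/def2-SVP moves the barrier, counted from the separated molecules, by 0.3 kcal/mol, which counts as about the same, both in electronic energy in the gas phase. Finally, set against B3LYP-D3(BJ)/def2-SVP, M06-2X/6-311+G(d,p)//B3LYP-D3(BJ)/def2-SVP raises the barrier, counted from the separated molecules, by 2.0 kcal/mol, both in electronic energy in the gas phase.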